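Notes to self on `C[C@H:2](c1ccccn1)/[CH:1]=[CH:3]\[CH:9]=[CH2:8]>>C/[C:2](c1ccccn1)=[CH:1]/[CH:3]=[CH:9]\[CH3:8]`. Start with what sits where. C2 carries H2, a methyl group and the pyridyl ring, and it is joined to C1. From C1 the chain runs through C3 and C9 to the terminal methylene C8. In the step H2-C2 breaks and H2-C8 forms. As drawn, C2-C1 rises to a double bond and C1-C3 drops to a single bond. Likewise C3-C9 rises to a double bond and C9-C8 drops to a single bond. The product `C/C=C\C=C(\C)c1ccccn1` therefore has its diene attached directly to the ring carbon.

Before any numbers, the blind estimate. The forecaster reasoned that sharing a hydrogen between two carbons in a cyclic array should be costly in itself. It reasoned that the pyridyl ring could spread out whatever partial radical or charge develops at C2, and that the methyl group would help a bit further. The forecaster thought the bond to H2 should already be weakened by its surroundings. For the reaction energy, the forecaster expected a product below the reactant. It argued that the new double bond at C2 would be conjugated with the ring, and that a terminal vinyl group would become an internal alkene.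

Convention for everything below: energies are given in electronic energy at ωB97M-V/def2-TZVP//B3LYP-D3(BJ)/def2-SVP in the gas phase, unless something else is named, and a barrier is counted from the reactant at its lowest located minimum. For this saddle point the calculation gives a barrier of 38.0 kcal/mol in electronic energy above the reactant at its lowest located minimum at ωB97M-V/def2-TZVP//B3LYP-D3(BJ)/def2-SVP in the gas phase. On the height of the climb, the blind forecast of 32.0 kcal/mol for the barrier in electronic energy above the reactant at its lowest located minimum at ωB97M-V/def2-TZVP//B3LYP-D3(BJ)/def2-SVP in the gas phase came out 6.0 kcal/mol too low. The blind forecast of -7.0 kcal/mol for the reaction energy in electronic energy between the separate, relaxed molecules of the two sides at ωB97M-V/def2-TZVP//B3LYP-D3(BJ)/def2-SVP in the gas phase came out 3.3 kcal/mol too low.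

Now the kinds of energy. Zero-point energy is the vibrational energy a molecule keeps even in its lowest vibrational state. Including it leaves a barrier of 34.6 kcal/mol in electronic energy with zero-point energy above the reactant at its lowest located minimum at ωB97M-V/def2-TZVP//B3LYP-D3(BJ)/def2-SVP in the gas phase. The next kind is a barrier of 34.1 kcal/mol in enthalpy above the reactant at its lowest located minimum at ωB97M-V/def2-TZVP//B3LYP-D3(BJ)/def2-SVP in the gas phase. Then comes a barrier of 36.1 kcal/mol in free energy (harmonic, 1 atm) above the reactant at its lowest located minimum at ωB97M-V/def2-TZVP//B3LYP-D3(BJ)/def2-SVP in the gas phase. With the other treatment of the low modes I get a barrier of 35.6 kcal/mol in free energy (low modes after Grimme, 1 atm) above the reactant at its lowest located minimum at ωB97M-V/def2-TZVP//B3LYP-D3(BJ)/def2-SVP in the gas phase. Changing the standard state gives a barrier of 35.6 kcal/mol in free energy (low modes after Grimme, 1 M) above the reactant at its lowest located minimum at ωB97M-V/def2-TZVP//B3LYP-D3(BJ)/def2-SVP in the gas phase.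

Finally the levels, same geometries throughout: on the geometries optimised at B3LYP-D3(BJ)/def2-SVP, the saddle point's and those of the minima on both sides, the barrier in electronic energy above the reactant at its lowest located minimum in the gas phase comes to 33.1 kcal/mol at B3LYP-D3(BJ)/def2-SVP, 36.9 kcal/mol at M06-2X/6-311+G(d,p), 37.7 kcal/mol at ωB97X-D/def2-TZVP and 38.0 kcal/mol at ωB97M-V/def2-TZVP. Against the geometry's own level, in electronic energy in the gas phase, the change from B3LYP-D3(BJ)/def2-SVP to M06-2X/6-311+G(d,p)//B3LYP-D3(BJ)/def2-SVP raises the barrier, counted from the reactant at its lowest located minimum, by 3.8 kcal/mol. For the other functional, in electronic energy in the gas phase, the change from B3LYP-D3(BJ)/def2-SVP to ωB97X-D/def2-TZVP//B3LYP-D3(BJ)/def2-SVP raises the barrier, counted from the reactant at its lowest located minimum, by 4.6 kcal/mol.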